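Student: If I only had the drawn structures of this rearrangement, how close could I come to its barrier and to the look of its transition state?

Let us begin with what the forecaster could see, and what not. It had the open-chain reactant `C/C(N)=C/[C@@H](C)C(=O)O`, the cyclopropane product `C[C@H]1[C@H](C(=O)O)[C@]1(C)N`, the list of bonds that change, and the method to be used. It had no energy, no length, no bond order. With labels the step is `C/[C:9](N)=[CH:4]/[C@@H:8](C)[C:2](=O)O>>C[C@:9]1(N)[C@@H:4]([C:2](=O)O)[C@@H:8]1C`. In the reactant C9 carries a methyl group and the amino group and is doubly bonded to C4. C4 is joined to C8, and C8 carries a methyl group and the carboxyl carbon C2. In the product the carboxyl group sits on C4, and C9, C4 and C8 make a ring of three carbons. So C8-C2 breaks, C2-C4 forms, C8-C9 forms, and C9-C4 drops to a single bond. The four reacting atoms C9, C4, C8 and C2 form a ring of four atoms at the transition state.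

From this the forecaster reasoned as follows. The forecaster pictured the carboxyl carbon migrating while the small ring closes in the same event. It reasoned that the nitrogen lone pair would push electron density toward C4, and that C4 would then attack C2. The forecaster thought that C8 would be left with surplus electron density as its bond to C2 gives way, and that C8 would collapse onto C9. The amino group was expected to ease the charge separation of the transition state. The forecaster judged that such a shift of a carbon substituent should all the same be costly without a catalyst. It also reasoned that the product should lie above the reactant, since a three-membered ring appears and the conjugation of the enamine would be destroyed. The forecaster concluded that the transition state should therefore be late. It expected C8 to be close to C9 there, though at a distance still above that of a finished ring bond, and it expected the bond from C8 to C2 to be largely broken.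

Now to the calculation, geometry before energy. Take the ring-closing contact: the optimised saddle point has C8-C9 at 2.32 Å at the transition state, against C8-C9 at 1.51 Å at the product end of the path. The blind forecast of 1.92 Å for C8-C9 at the transition state was 0.40 Å too short. The bond that the carboxyl carbon leaves comes next: it starts with C8-C2 at 1.52 Å at the reactant end of the path, and the saddle point has C8-C2 at 1.78 Å at the transition state. For this distance, the forecast of 2.05 Å for C8-C2 was 0.27 Å too long. The third bond is the one that the carboxyl carbon makes, and here C8-C2 at the transition state, 1.78 Å, is longer than C2-C4, 1.49 Å.

How far has each bond come? A word on terms: by bond order is meant the Wiberg bond order in the IAO basis, by charge the IAO charge, at B3LYP-D3(BJ)/def2-SVP. By this measure C2-C4 has made 91% of its change in bond order at the transition state, while C8-C2 has made 42% of its change in bond order. For the ring closure, C8-C9 has made 27% of its change in bond order. Along the way along the path C2-C4 changes before C8-C9, and the path has a single stage. Averaging is the way to place the saddle point on the path: on average the three forming and breaking bonds stand at 53% of their change in bond order at the transition state. On the position, then: the blind forecast that the transition state would be late does not hold: this is a central transition state.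

That leaves the energies, and a convention for them: unless something else is named, an energy here is an electronic energy at M06-2X/def2-TZVP on geometries from B3LYP-D3(BJ)/def2-SVP in the gas phase, and a barrier is counted from the minimum at the reactant end of the path. The two ends of the path are separated by a 10.3 kcal/mol reaction energy in electronic energy between the minima at the two ends of the path at M06-2X/def2-TZVP//B3LYP-D3(BJ)/def2-SVP in the gas phase. For the climb to the saddle point the calculation finds a barrier in electronic energy above the minimum at the reactant end of the path at M06-2X/def2-TZVP//B3LYP-D3(BJ)/def2-SVP in the gas phase that comes to 70.5 kcal/mol. As to its height, the blind forecast of 58.0 kcal/mol for the barrier in electronic energy above the minimum at the reactant end of the path at M06-2X/def2-TZVP//B3LYP-D3(BJ)/def2-SVP in the gas phase was 12.5 kcal/mol too low.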